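`C=C[CH2:2][CH2:9][N+:7](C)(C)[O-:8]`

Which bonds between H2, O8, C2, C9 and N7 have to be made and broken in `C=C[CH2:2][CH2:9][N+:7](C)(C)[O-:8]>>C=C[CH:2]=[CH2:9].C[N:7](C)[OH:8]`? The step drawn here, read from left to right, is a Cope elimination. You can read the answer straight off the labels: H2-O8 forms, H2-C2 breaks, C9-N7 breaks, and C2-C9 rises to a double bond. Start with the left side. What is this molecule? It is an amine oxide on a four-carbon chain, and it stands alone: nothing else enters the step. N7 carries four substituents: two methyl groups, O8 and C9. It bears the formal positive charge. O8 is bound to N7 alone and bears the formal negative charge. The two charges sit on neighbouring atoms, and the molecule as a whole is neutral. C9 is a methylene group between N7 and C2. C2 is a methylene group too: it carries H2, a second hydrogen and a vinyl group. Walk along the chain from O8 and you pass N7, then C9, then C2, where H2 sits. What do you get on the right? Two neutral molecules, each free of formal charges. One is a diene: C2 and C9 are now joined by a double bond, C2 keeps its second hydrogen and its vinyl group, and C9 is a terminal methylene group. The other is a hydroxylamine: O8 now bears the former H2, and N7 keeps its two methyl groups.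
On geometries from B3LYP-D3(BJ)/def2-SVP throughout: electronic energies in the gas phase, with barriers from the reactant at its lowest located minimum. This step's barrier is 16.0 kcal/mol at B3LYP-D3(BJ)/def2-SVP and 24.1 kcal/mol at ωB97M-V/def2-TZVP: it moves by +8.1 kcal/mol. Eight of ten of the 58 steps of its class computed alike show a move between +4.8 kcal/mol and +12.4 kcal/mol, with a median of +9.1 kcal/mol: this step lies inside that span. Add the class's median to a barrier at B3LYP-D3(BJ)/def2-SVP: in eight of ten or more of these steps the sum lay within 4.3 kcal/mol of the barrier at ωB97M-V/def2-TZVP; on a next step of the class allow for as much. For this step the sum is 25.1 kcal/mol and the barrier at ωB97M-V/def2-TZVP 24.1 kcal/mol: 1.0 kcal/mol apart, within the allowance; with nothing added the two barriers lie 8.1 kcal/mol apart; this step is itself among the 58 steps counted.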